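I start with the drawing. The alkene partner is `CO[C:6]1=[CH:1]CCC1=O`, a five-membered ring in which C6 carries the methoxy group and sits right next to the ketone carbonyl. C1, the other alkene carbon, carries one hydrogen and is joined to a ring methylene. The other partner in the simplest member is `[CH:9]#[N+:3][S-:4]`, a short chain of C9, N3 and S4, drawn with a positive charge on N3 and a negative charge on S4. The reaction as drawn is `[CH:9]#[N+:3][S-:4].CO[C:6]1=[CH:1]CCC1=O>>CO[C@:6]12C(=O)CC[C@H:1]1[S:4][N:3]=[CH:9]2`.

Two bonds form: C9-C6 and S4-C1. C6-C1 drops to a single bond, and C9-N3, drawn as a triple bond in the reactant, is drawn as a double bond in the product. The drawn charges on N3 and S4 are gone from the product. The product has a new five-membered ring fused to the old one. In it, C6 bears the methoxy group, the ketone carbon, C1 and C9, and C1 bears S4 and keeps its hydrogen.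

Only the group on C9 changes, and it sits directly on a reacting atom. The hydrogen member has no carbon there. The other three have one: `C[C:9]#[N+:3][S-:4]` carries a plain methyl group, `FC(F)[C:9]#[N+:3][S-:4]` has two fluorines on the carbon bound to C9, and `N#CC[C:9]#[N+:3][S-:4]` puts a methylene between C9 and its cyano group.

Here is what a forecaster made of these drawings with no numbers in hand. The forecaster reasoned that the filled orbital of the C9-N3-S4 unit would meet the empty orbital of the enone. It expected that a group pushing electron density into that unit would lower the barrier. It expected that a group pulling density out would raise it. It also expected that any group on C9 would cost energy at the forming C9-C6 bond. The forecaster expected that the hydrogen member would have the lowest barrier, with nothing to block the approach to C6. The forecaster judged that the methyl member would come just above it, its weak push offset by its size. The forecaster thought that the cyanomethyl member would stand higher again, with its pull weakened by one carbon. The forecaster reasoned that the difluoromethyl member would have the highest barrier, with two fluorines on the carbon next to C9.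

For the energies, the level is ωB97M-V/def2-TZVP//B3LYP-D3(BJ)/def2-SVP in the gas phase, the energies are given in electronic energy and a barrier is counted from the separated molecules, unless something else is named. The blind forecast that the barriers would rise in the order the hydrogen member, the methyl member, the cyanomethyl member and the difluoromethyl member does not hold: in rising order of the barrier in electronic energy above the separated molecules at ωB97M-V/def2-TZVP//B3LYP-D3(BJ)/def2-SVP in the gas phase: the cyanomethyl member, 4.1 kcal/mol; the difluoromethyl member, 8.1 kcal/mol, and the methyl member, 8.5 kcal/mol, about the same; the hydrogen member, 11.8 kcal/mol. The calculation spreads the four members over a range of 7.7 kcal/mol between the lowest and the highest value of the barrier in electronic energy above the separated molecules at ωB97M-V/def2-TZVP//B3LYP-D3(BJ)/def2-SVP in the gas phase in the series. Next to that stands a range of 7.6 kcal/mol between the lowest and the highest value of the barrier in electronic energy above the separated molecules at B3LYP-D3(BJ)/def2-SVP in the gas phase in the series.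

For the overall change from the two molecules to the fused product, in rising order of the reaction energy in electronic energy between the separate, relaxed molecules of the two sides at ωB97M-V/def2-TZVP//B3LYP-D3(BJ)/def2-SVP in the gas phase: the cyanomethyl member, -50.2 kcal/mol; the difluoromethyl member, -48.9 kcal/mol; the hydrogen member, -43.7 kcal/mol; the methyl member, -42.2 kcal/mol. Does the reaction energy go along with the barrier here?

Among the four members, in four of the five pairs that differ in both, the lower barrier in electronic energy above the separated molecules at ωB97M-V/def2-TZVP//B3LYP-D3(BJ)/def2-SVP in the gas phase goes with the lower reaction energy between the separate, relaxed molecules of the two sides, in the other one with the higher.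

The next stop is the transition state itself. For how the bond changes are counted, by bond order is meant the Wiberg bond order in the IAO basis, at B3LYP-D3(BJ)/def2-SVP. In the optimised structures, the transition state is early in all four members. The two forming bonds have made 31% of their change in bond order on average at the transition state of the hydrogen member, and the two forming bonds have made 36% of their change in bond order on average at the transition state of the methyl member. The two forming bonds have made 32% of their change in bond order on average at the transition state of the difluoromethyl member, and the two forming bonds have made 34% of their change in bond order on average at the transition state of the cyanomethyl member.

The distances come next, starting at the carbon pair: in rising order of the length of C9-C6 at the transition state: the cyanomethyl member, 2.19 Å, and the methyl member, 2.19 Å, about the same; the hydrogen member, 2.28 Å; the difluoromethyl member, 2.33 Å. Does the C9-C6 distance at the transition state go along with the barrier?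

Among the four members, in three of the four pairs that differ in both, the lower barrier in electronic energy above the separated molecules at ωB97M-V/def2-TZVP//B3LYP-D3(BJ)/def2-SVP in the gas phase goes with the shorter C9-C6 distance at the transition state, in the other one with the longer; in one further pair the barrier differs though that distance does not.

The other new bond is S4-C1: in rising order of the length of S4-C1 at the transition state: the methyl member, 2.50 Å, and the difluoromethyl member, 2.51 Å, about the same; the cyanomethyl member, 2.57 Å, and the hydrogen member, 2.58 Å, about the same. How evenly do the two bonds form? In rising order of the synchronicity at the transition state: the difluoromethyl member, 0.80; the hydrogen member, 0.87, and the methyl member, 0.88, and the cyanomethyl member, 0.90, about the same.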